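`c1ccc([N+:1](=[CH2:2])[O-:9])cc1.FC(F)(F)OC[C:5]#[CH:3]`

Two bonds have to be made here, C2-C5 and O9-C3, and you can read both off the reaction as drawn: `c1ccc([N+:1](=[CH2:2])[O-:9])cc1.FC(F)(F)OC[C:5]#[CH:3]>>FC(F)(F)OC[C:5]1=[CH:3][O:9][N:1](c2ccccc2)[CH2:2]1`. Let's go through the left side together. In `[CH2:2]=[N+:1]([O-:9])c1ccccc1`, C2 is a methylene carbon doubly bonded to N1. N1 carries the phenyl ring and the formal positive charge, and O9, bonded to N1, carries the formal negative charge. In `[CH:3]#[C:5]COC(F)(F)F`, C3 is the terminal alkyne carbon with its hydrogen. C5 is the inner alkyne carbon, joined to a methylene group that leads through an oxygen atom to the trifluoromethyl group.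

Now you look to the right side. C2-N1 drops to a single bond, and C5-C3 goes from a triple bond to a double bond. The product `FC(F)(F)OC[C:5]1=[CH:3][O:9][N:1](c2ccccc2)[CH2:2]1` holds a ring of five atoms. Walk round it: N1, C2, C5, C3, O9, and you are back at N1. C3 keeps its hydrogen and C5 keeps its side chain, so the double bond of the ring lies between those two carbons. C2 is now a ring methylene between N1 and C5. N1 still carries the phenyl ring. Count the formal charges and you find a plus and a minus on the left, and none in the product.

The step drawn here, read from left to right, is a 1,3-dipolar cycloaddition of a nitrone to an alkyne.

Now you walk the path, and two conventions come with it. Here the level is B3LYP-D3(BJ)/def2-SVP in the gas phase, energies are told in electronic energy and a barrier is measured from the complex of the two partners, save where something else is named. Charges are IAO charges and bond orders are Wiberg bond orders in the IAO basis.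

Put your eye on C2-C5 and O9-C3: 4% of the way along the stretch of the path in which the bonds change, the electronic energy at B3LYP-D3(BJ)/def2-SVP in the gas phase lies 6.2 kcal/mol above the complex of the two partners; C2-C5 measures 2.77 Å (bond order 0.05), O9-C3 measures 2.51 Å (0.07).

Where does the transition state lie? The transition state comes at 43% of the stretch of the path in which the bonds change.

How high is that saddle point? The calculation gives a barrier of 12.1 kcal/mol in electronic energy above the complex of the two partners at B3LYP-D3(BJ)/def2-SVP in the gas phase. Beside it stands a barrier of 15.1 kcal/mol in electronic energy above the complex of the two partners at ωB97M-V/def2-TZVP//B3LYP-D3(BJ)/def2-SVP in the gas phase.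

How far have the bond changes come at that saddle point? Judged by how far the bond changes have come at the transition state, 29% on average (under 40% early, over 60% late), the transition state is early; the per cent of the stretch says where it lies on the way, which is another measure. The path has a single stage.

Now you return to the same two labels, C2-C5 and O9-C3: 50% of the way along the stretch of the path in which the bonds change, the electronic energy at B3LYP-D3(BJ)/def2-SVP in the gas phase lies 11.4 kcal/mol above the complex of the two partners; C2-C5 measures 2.17 Å (bond order 0.39), O9-C3 measures 2.03 Å (0.40).

Note that the point at 50% of that stretch is not the path's end: its energy stands 58.9 kcal/mol above the minimum at the product end of the path. The step comes with a -47.5 kcal/mol reaction energy in electronic energy between the minima at the two ends of the path at B3LYP-D3(BJ)/def2-SVP in the gas phase.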